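`C/[N+:7]([CH2-:10])=[CH:4]/[C:2](C)=[O:1].C[C:6](CC#N)=[CH2:5]`

Two bonds have to be made on this board, C4-C5 and C10-C6, in the change `C/[N+:7]([CH2-:10])=[CH:4]/[C:2](C)=[O:1].C[C:6](CC#N)=[CH2:5]>>C[N:7]1[CH2:10][C@@:6](C)(CC#N)[CH2:5][C@@H:4]1[C:2](C)=[O:1]`. The step drawn here, read from left to right, is a 1,3-dipolar cycloaddition of an azomethine ylide to an alkene. No bond has to be broken outright, and no atom loses a neighbour. C5-C6 drops to a single bond, and so does C4-N7.

Let us read the left side slowly. The dipole is `C/[N+:7]([CH2-:10])=[CH:4]/[C:2](C)=[O:1]`. Its nitrogen, N7, carries the positive formal charge and a methyl group. C10 is a methylene end with the negative formal charge. N7 is doubly bonded to C4, and C4 holds one hydrogen and the carbonyl carbon C2, which is double-bonded to O1 and carries a methyl group of its own.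

The alkene is `C[C:6](CC#N)=[CH2:5]`. C5 is its terminal methylene, doubly bonded to C6, and C6 carries a methyl group and a side chain made of one methylene and a cyano group.

Now the right side, `C[C:2](=[O:1])[C@H:4]1[CH2:5][C@:6](C)(CC#N)[CH2:10][N:7]1C`, which holds a five-membered ring. Going round it we meet N7, C10, C6, C5 and C4, and then N7 again. The two formal charges are gone, C6 has four carbon neighbours, and the carbonyl group stays on C4 as a substituent of the ring. The transition state on this path has the exo shape, with the carbonyl group at C2 s-cis to the reacting C4-N7 double bond.

We now walk along the path, and two conventions go on the board. For the heights, unless something else is named, barriers are counted from the complex of the two partners and given in electronic energy, in the gas phase, at B3LYP-D3(BJ)/def2-SVP. For the bonds, by bond order is meant the Wiberg bond order in the IAO basis, by charge the IAO charge.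

We put a finger on the gaps C4-C5 and C10-C6. At 3% of the stretch of the path in which the bonds change, the electronic energy at B3LYP-D3(BJ)/def2-SVP in the gas phase is 7.8 kcal/mol above the complex of the two partners, with C4-C5 at 2.81 Å (bond order 0.05), C10-C6 at 2.80 Å (0.06).

Where does the transition state lie? 44% of the stretch of the path in which the bonds change lies before the transition state.

How high does it stand? The climb comes out as a 15.4 kcal/mol barrier above the complex of the two partners, in electronic energy at B3LYP-D3(BJ)/def2-SVP in the gas phase. Beside it stands a 17.1 kcal/mol barrier above the complex of the two partners, in electronic energy at ωB97M-V/def2-TZVP//B3LYP-D3(BJ)/def2-SVP in the gas phase.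

How far have the two forming bonds come at that saddle point? The two forming bonds have made 34% of their change in bond order at the transition state, on average: by that measure (under 40% early, over 60% late) it is early; where it lies on the way, in per cent of the stretch, is another measure. The path runs in one stage.

Then we return to C4-C5 and C10-C6, the two bonds that the ring needs. At 97% of the stretch of the path in which the bonds change, the electronic energy at B3LYP-D3(BJ)/def2-SVP in the gas phase is 20.3 kcal/mol below the complex of the two partners, with C4-C5 at 1.75 Å (bond order 0.87), C10-C6 at 1.61 Å (0.93). At 97% of that stretch the path is not yet at its end: the energy there lies 10.4 kcal/mol above the minimum at the product end of the path. The calculation gives a reaction energy of -30.7 kcal/mol between the minima at the two ends of the path, in electronic energy at B3LYP-D3(BJ)/def2-SVP in the gas phase. On the same geometries the more reliable ωB97M-V/def2-TZVP gives this step a reaction energy of -39.6 kcal/mol.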